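`c1(cc([c:8]c(-c2cncnc2)c1)N(C(=O)Nc1sccn1)C[CH:7]=[CH2:6])C(F)(F)F`

C8 is the radical carbon of the aryl ring in this drawing: `c1(cc([c:8]c(-c2cncnc2)c1)N(C(=O)Nc1sccn1)C[CH:7]=[CH2:6])C(F)(F)F>>s1ccnc1NC(N1C[C@@H:7]([CH2:6])[c:8]2c(cc(C(F)(F)F)cc21)-c1cncnc1)=O`. I look at its neighbours. C8 sits between the ring carbon bearing the nitrogen and the ring carbon bearing the pyrimidine ring. That nitrogen carries a carbonyl group and the allyl group. The trifluoromethyl group stands further round the ring. C7 is the internal alkene carbon, joined to the methylene on nitrogen. C6 is the terminal alkene carbon.

Now the bonds. C7-C8 forms. C6-C7 turns into a single bond. In the product C6 is a radical carbon outside the new ring. In kind, the step is a closure of a five-membered ring by an aryl radical on an allyl group.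

What would one expect from this? The forecaster reasoned that the aryl radical would be very reactive. It reasoned that the new bond would be strong and would cost only the alkene pi bond, so it expected a strongly exothermic step. The forecaster thought the cost would lie mostly in geometry. It reasoned that the short tether would force the allyl group to swing over the aryl edge. The forecaster expected the forming bond to be long at the saddle point. It argued that the tight ring would keep that bond a little shorter than in an open intermolecular addition.

I go to the transition state. There I find C7-C8 at 2.32 Å at the saddle. The forecast of 2.28 Å for C7-C8 turned out 0.04 Å too short. For the alkene bond I note C6-C7 at 1.32 Å at the reactant end, a C6-C7 distance of 1.35 Å at the transition state and a C6-C7 distance of 1.49 Å at the path's end.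

Now I need energies. The measure is gas-phase electronic energy, from the minimum at the start of the path. The source of both energies and geometries is OrbMol v2, which is a neural network potential.

How high is the climb? The computation gives a barrier of 3.4 kcal/mol. The blind forecast of 5.5 kcal/mol for the barrier turned out 2.1 kcal/mol too high. Where does the step end? I write down a reaction energy of -34.1 kcal/mol, between the minima at either end. The path was traced from one starting conformer. The potential was fitted to ωB97M-V with def2-TZVPD.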